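Two bonds have to be made in `COC(=O)[N-:5]/[N+:1](C)=[N:9]/C.CC(=O)O[CH:4]=[CH2:3]>>COC(=O)[N:5]1[N:1](C)[N:9](C)[C@H:4](OC(C)=O)[CH2:3]1`: N9-C4 and N5-C3. The step drawn here, read from left to right, is a 1,3-dipolar cycloaddition of an azimine to an alkene. The azimine, `C/[N:9]=[N+:1](\C)[N-:5]C(=O)OC`, is a chain of three nitrogens, N5, N1 and N9. N5 is its anionic end: it carries the formal negative charge and a methoxycarbonyl group. N1, the middle atom, carries the formal positive charge and a methyl group, and N9, the other end, carries a methyl group as well. The alkene is vinyl acetate, `[CH2:3]=[CH:4]OC(C)=O`. Its C4, the partner of N9, carries one hydrogen and the acetoxy group, bound through oxygen; its C3, the partner of N5, is a methylene end. The N9-N1 bond drops to a single bond, and the C4-C3 bond drops to a single bond. In the product, `COC(=O)[N:5]1[CH2:3][C@@H:4](OC(C)=O)[N:9](C)[N:1]1C`, the atoms N5, N1, N9, C4 and C3 make up a five-membered ring, and N5 and N1 bear no formal charge. C4 is a stereocentre of the product as drawn, with hydrogen, the acetoxy oxygen, N9 and C3 as its four substituents. The transition state is endo, with the acetoxy group as the reference. Barriers are told in electronic energy, at B3LYP-D3(BJ)/def2-SVP; every structure stays as optimised in the gas phase; a solvent model changes the energy alone; as its zero a barrier has the separated molecules. In the gas phase this step's barrier is 5.9 kcal/mol; in a conductor-like polarizable continuum model of toluene it is 9.5 kcal/mol: a change of +3.6 kcal/mol. Among the steps counted for the class, 203 in all, the shift of the barrier has +2.3 kcal/mol as its median and +1.0 kcal/mol to +3.5 kcal/mol as the span of eight in ten; this step belongs to those counted and lies above that span. Turning to a further step of this class, the estimate of the barrier in the conductor-like model of toluene is the value in the gas phase plus 2.3 kcal/mol, the margin being 1.3 kcal/mol, the farthest that the span runs from its median; that margin is on the change of medium alone; the margin of this class is larger than half of its median shift (1.3 kcal/mol against 2.3 kcal/mol): in eight of ten counted steps the barrier shifts the same way, by +1.0 kcal/mol at one end and +3.5 kcal/mol at the other. Taking this step as the case, 5.9 kcal/mol plus 2.3 kcal/mol is 8.2 kcal/mol; the calculation in the conductor-like model of toluene gives 9.5 kcal/mol; the two lie 1.3 kcal/mol apart, inside the margin; without the 2.3 kcal/mol of the rule the gap is 3.6 kcal/mol; the margin goes by the span's longer side, so a step past the end that lies nearer the median may still be inside it. B3LYP-D3(BJ)/def2-SVP puts this step's gas-phase barrier too low: on the same geometries ωB97M-V/def2-TZVP gives 15.5 kcal/mol.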